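Start with the groups on the reacting atoms in `CC(=O)[N-:6]/[N+:4](C)=[N:2]/C.CO[C:5](C)=[CH2:1]>>CO[C@@:5]1(C)[N:2](C)[N:4](C)[N:6](C(C)=O)[CH2:1]1`. N6 carries an acetyl group and the formal negative charge. N4, the middle nitrogen, carries a methyl group and the formal positive charge, and N2 carries a methyl group. On the alkene, C5 carries a methyl group and a methoxy group, while C1 is a plain methylene end. Two bonds form, N2-C5 and N6-C1. C5-C1 drops to a single bond, and so does N2-N4. The product is a five-membered ring of three nitrogens and two carbons.

The step drawn here, read from left to right, is a 1,3-dipolar cycloaddition of an azimine to an alkene.

The forecaster judged that the electronics should favour this pairing of alkene and nitrogen chain. It reasoned that the chain was not locked up by delocalisation, so it expected no special penalty in the barrier. The forecaster argued that swapping a carbon-carbon pi bond and the nitrogen pi system for two sigma bonds should release energy, and that two adjacent nitrogen-nitrogen single bonds and a quaternary carbon should temper the gain.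

Now for the energies: what follows is electronic energy at ωB97M-V/def2-TZVP on geometries from B3LYP-D3(BJ)/def2-SVP in the gas phase wherever nothing else is named, with each barrier counted from the separated molecules. The transition state computed for this step is the exo one. Endo and exo go by the alkene's methyl group here, and not by its ether group. The calculation gives a 19.7 kcal/mol barrier in electronic energy above the separated molecules at ωB97M-V/def2-TZVP//B3LYP-D3(BJ)/def2-SVP in the gas phase. As for the height of this climb, the blind forecast of 16.0 kcal/mol for the barrier in electronic energy above the separated molecules at ωB97M-V/def2-TZVP//B3LYP-D3(BJ)/def2-SVP in the gas phase was 3.7 kcal/mol too low.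

Zero-point energy is the vibrational energy that a molecule keeps even in its lowest state. With it included, the saddle point stands at a 21.0 kcal/mol barrier in electronic energy with zero-point energy above the separated molecules at ωB97M-V/def2-TZVP//B3LYP-D3(BJ)/def2-SVP in the gas phase. The next kind of energy brings a 20.3 kcal/mol barrier in enthalpy above the separated molecules at ωB97M-V/def2-TZVP//B3LYP-D3(BJ)/def2-SVP in the gas phase. Moving on to free energy, the computed climb is a 35.0 kcal/mol barrier in free energy (harmonic, 1 atm) above the separated molecules at ωB97M-V/def2-TZVP//B3LYP-D3(BJ)/def2-SVP in the gas phase. The treatment of the low modes then brings a 35.1 kcal/mol barrier in free energy (low modes after Grimme, 1 atm) above the separated molecules at ωB97M-V/def2-TZVP//B3LYP-D3(BJ)/def2-SVP in the gas phase. A switch of standard state leads to a 33.2 kcal/mol barrier in free energy (harmonic, 1 M) above the separated molecules at ωB97M-V/def2-TZVP//B3LYP-D3(BJ)/def2-SVP in the gas phase. With both choices applied, the figure is a 33.2 kcal/mol barrier in free energy (low modes after Grimme, 1 M) above the separated molecules at ωB97M-V/def2-TZVP//B3LYP-D3(BJ)/def2-SVP in the gas phase.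

So far every count has begun at the separated molecules. The two partners can also sit together as a complex, and the count can begin there. From that complex, the climb comes out as a 26.7 kcal/mol barrier in electronic energy above the complex of the two partners at ωB97M-V/def2-TZVP//B3LYP-D3(BJ)/def2-SVP in the gas phase. The same start in free energy yields a 29.6 kcal/mol barrier in free energy (harmonic, 1 M) above the complex of the two partners at ωB97M-V/def2-TZVP//B3LYP-D3(BJ)/def2-SVP in the gas phase.

Now to where the step leads. The path has a reaction energy of -30.2 kcal/mol in electronic energy between the minima at the two ends of the path at ωB97M-V/def2-TZVP//B3LYP-D3(BJ)/def2-SVP in the gas phase. The geometry method gives a reaction energy of -24.6 kcal/mol in electronic energy between the minima at the two ends of the path at B3LYP-D3(BJ)/def2-SVP in the gas phase. The two sides have a reaction energy of -44.0 kcal/mol in electronic energy between the separate, relaxed molecules of the two sides at ωB97M-V/def2-TZVP//B3LYP-D3(BJ)/def2-SVP in the gas phase. The blind forecast of -34.0 kcal/mol for the reaction energy in electronic energy between the separate, relaxed molecules of the two sides at ωB97M-V/def2-TZVP//B3LYP-D3(BJ)/def2-SVP in the gas phase was 10.0 kcal/mol too high.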